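The question is how high the barrier of `[CH3:8][OH:1].C1CC([C:4](C2CC2)=[O:6])C1>>[CH2:8]=[O:1].C1CC([C@H:4](C2CC2)[OH:6])C1` stands and what its transition state looks like. The forecaster saw the structures, the bonds that change, the level and the medium, and it saw no number from the calculation. The step drawn here, read from left to right, is an uncatalysed transfer of two hydrogens from an alcohol to a carbonyl group. Partner A is `[CH3:8][OH:1]`, which bears O1, H1, C8 and H8, and partner B is `[O:6]=[C:4](C1CCC1)C1CC1`, which bears C4 and O6.

The drawing settles the bookkeeping. C8 carries the oxygen O1 and three hydrogens, one of them H8, and O1 carries H1. C4 bears a cyclopropyl ring and a cyclobutyl ring, and it is double-bonded to O6. H8 passes from C8 to C4, and H1 passes from O1 to O6. So two bonds to hydrogen form and two break, C8-O1 rises to a double bond, and C4-O6 drops to a single bond.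

The forecaster reasoned that both hydrogens must be partly detached at once with no metal or acid to polarize the carbonyl. It expected the two rings on C4 to make that carbon less electrophilic. It also thought that the cyclopropyl ring should stabilize the reactant and raise the barrier somewhat. The forecaster judged the step to be uphill and concluded that the transition state should lie on the product side and be late. The forecaster expected H1-O6 to stand close to a normal oxygen-hydrogen length but still stretched. It expected H8-C4 to be the longer of the two because hydride transfer to carbon should lag.

The geometry comes first. The saddle point has a single imaginary frequency of 1350i cm-1, and the path runs in one stage. For the new bond to carbon, the optimised structures have an H8-C4 distance of 1.11 Å at the product end of the path and an H8-C4 distance of 1.35 Å at the transition state. The forecast of 1.40 Å for H8-C4 came out 0.05 Å too long, which counts as a hit. For the new bond to oxygen, the calculation has an H1-O6 distance of 0.97 Å at the product end of the path and an H1-O6 distance of 1.13 Å at the transition state. The forecast of 1.20 Å for H1-O6 came out 0.07 Å too long, which counts as a hit. The bonds that break are the next matter, with an H8-C8 distance of 1.11 Å at the reactant end of the path and an H8-C8 distance of 1.34 Å at the transition state. On the hydroxyl group of partner A, the path has an O1-H1 distance of 0.97 Å at the reactant end of the path and an O1-H1 distance of 1.27 Å at the transition state.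

Bond orders then give the look of the saddle point. Bond orders are Wiberg bond orders in the IAO basis and charges are IAO charges, at B3LYP-D3(BJ)/def2-SVP. Around the two moving hydrogens, the bond order of H1-O6 at the transition state, 0.51, is larger than that of H8-C4, 0.45, and the bond order of H8-C8 at the transition state, 0.48, is larger than that of O1-H1, 0.36. Between carbon and oxygen, the structure has C8-O1 with a bond order of 1.36 at the transition state and C4-O6 with a bond order of 1.24. For the transfer of H1, H1-O6 has covered 59% of the way to its product bond order, and O1-H1 has covered 59% of the way to its product bond order. H1-O6 and O1-H1 are about equally far along at the transition state. For the transfer of H8, H8-C8 has covered 50% of the way to its product bond order at the transition state, and H8-C4 has covered 48% of the way to its product bond order. At the transition state, H8-C8 and H8-C4 are about equally far along. Across the two transfers, along the path H1-O6 and H8-C4 change together. On average the four forming and breaking bonds stand at 54% of their change in bond order at the transition state. The blind forecast that the transition state would be late does not hold: this is a central transition state.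

How does the charge shift between the molecules? Partner A has given up 0.16 e of charge at the transition state, and partner B has taken up 0.16 e of charge at the transition state. At the carbon that gives up H8, the calculation has C8 with a charge of -0.16 e at the reactant end of the path and C8 with a charge of 0.01 e at the transition state. At the carbon that receives it, the values are C4 with a charge of 0.39 e at the reactant end of the path and C4 with a charge of 0.27 e at the transition state.

The energy remains. What follows is electronic energy at ωB97M-V/def2-TZVP on geometries from B3LYP-D3(BJ)/def2-SVP in the gas phase wherever nothing else is named, with each barrier counted from the separated molecules. Between its two sides, the step has a reaction energy in electronic energy between the separate, relaxed molecules of the two sides at ωB97M-V/def2-TZVP//B3LYP-D3(BJ)/def2-SVP in the gas phase that comes to 12.1 kcal/mol. The cost of reaching the saddle point can be split between the partners. The electronic distortion energy of partner B at B3LYP-D3(BJ)/def2-SVP in the gas phase, 18.5 kcal/mol, is smaller than that of partner A, 57.7 kcal/mol. The 57.7 kcal/mol of electronic energy to distort partner A, the 18.5 kcal/mol of electronic energy to distort partner B and the electronic interaction energy of -52.1 kcal/mol between them add up to the barrier of 24.1 kcal/mol in electronic energy above the separated molecules at B3LYP-D3(BJ)/def2-SVP in the gas phase. The step faces a 32.9 kcal/mol barrier in electronic energy above the separated molecules at ωB97M-V/def2-TZVP//B3LYP-D3(BJ)/def2-SVP in the gas phase. The blind forecast of 48.0 kcal/mol for the barrier in electronic energy above the separated molecules at ωB97M-V/def2-TZVP//B3LYP-D3(BJ)/def2-SVP in the gas phase came out 15.1 kcal/mol too high.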